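`O=C1CC[N+:7](=[CH2:9])[N-:6]1.COC[CH:2]=[CH2:3]>>COC[C@@H:2]1[N:6]2C(=O)CC[N:7]2[CH2:9][CH2:3]1`

`O=C1CC[N+:7](=[CH2:9])[N-:6]1.C[CH:2]=[CH2:3]>>C[C@@H:2]1[N:6]2C(=O)CC[N:7]2[CH2:9][CH2:3]1`

Taken from left to right as drawn, each of the two reactions is a 1,3-dipolar cycloaddition of an azomethine imine to an alkene.

Both reactions share one left-hand molecule, the azomethine imine: a five-membered ring in which N6 and N7 are neighbours, N6 bearing the negative formal charge and attached to the carbonyl carbon, N7 bearing the positive formal charge and joined by a double bond to the exocyclic methylene carbon C9. Beside it stands an alkene with C3 as its terminal methylene carbon and C2 as the carbon that bears the one group that differs: methoxymethyl in the methoxymethyl member, methyl in the methyl member. The right-hand side of each reaction is a single molecule, two fused five-membered rings that share N6 and N7. Two bonds are new there: C9-C3 forms, and N6-C2 forms. C9-N7 drops to a single bond, C3-C2 drops to a single bond, and the formal charges on N6 and N7 are gone. The new ring runs through N6, N7, C9, C3 and C2. The changed group stands directly on an atom whose bonds change, on each side: on the left on the alkene carbon C2, on the right on that same atom, now a ring carbon bonded to N6.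

The same structures, those optimised in the gas phase, are used in both media; for both members the reaction energy is taken between the separate, relaxed molecules of the two sides, right-hand side less left-hand side; two reaction energies within 1.0 kcal/mol of each other are too close to call; otherwise the more negative one is named as the lower; neither the kind of energy nor the level changes: each number is an electronic reaction energy at B3LYP-D3(BJ)/def2-SVP.

The reaction energies in the gas phase are -47.5 kcal/mol (the methoxymethyl member) and -44.6 kcal/mol (the methyl member): the methoxymethyl member is lower in reaction energy by 2.9 kcal/mol.

Taken in a conductor-like polarizable continuum model of toluene, the reaction energy is -43.4 kcal/mol in the methoxymethyl member's case and -41.2 kcal/mol in the methyl member's: the methoxymethyl member is lower in reaction energy by 2.2 kcal/mol.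

On paper, the methyl member's reaction forwards and the methoxymethyl member's backwards add up to an exchange, whose energy is the methyl member's reaction energy less the methoxymethyl member's.

Between the gas phase and the conductor-like model of toluene the shifts in reaction energy are +4.1 kcal/mol for the methoxymethyl member, +3.4 kcal/mol for the methyl member; the difference reads +2.9 kcal/mol in the gas phase and +2.2 kcal/mol in the conductor-like model of toluene and so changes by 0.7 kcal/mol.

For this class the count runs over 288 pairs, which draw on 303 reactions: 0.4 kcal/mol is the median size of a difference's change, 2.9 kcal/mol that of a reaction energy's shift; in eight pairs out of ten the change is 0.8 kcal/mol or less; a lower member can be named in the gas phase in 200 pairs: in the conductor-like model of toluene the same member is lower in 184, the other in none, and the call is too close in 16; this pair was itself counted for the class.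

Given a further pair from this class, the difference in the gas phase serves as the estimate in the conductor-like model of toluene, to within 0.8 kcal/mol eight times out of ten; in 184 of the 200 ranked pairs the lower member stays the same; a difference changes by 0.4 kcal/mol in the median, a reaction energy on its own shifts by 2.9 kcal/mol: at least twice as much; the 0.8 kcal/mol reflects how the differences scatter, not how accurate the continuum model is.

This pair's own difference changes by 0.7 kcal/mol between the two settings, within the rule's 0.8 kcal/mol; the methoxymethyl member stays the lower member, in the gas phase and in the conductor-like model of toluene.

How often such an estimate holds was counted on some computed cases of the class; for further cases it may hold less often.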